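Which end of the dipole in `[O-:6][N+:2]#[C:5]Br` bonds to which alkene carbon of `[CH2:8]=[CH:9]C(=O)OC(C)C`?

Start with what the two drawings show. In the first molecule the bromine sits on C5, and C5 is joined by a triple bond to N2, which carries O6. N2 bears the formal positive charge and O6 the formal negative one. In the second molecule the ester group sits on C9, and C9 is doubly bonded to C8, a bare methylene end. One alkene carbon carries the ester group with its isopropyl chain, and the other carries only hydrogens.

Each end of the three-atom unit has to find one alkene carbon, and there are two ways to pair them. One path, the substituted carbon at carbon path, forms C5-C9 and O6-C8: `Br[C:5]#[N+:2][O-:6].CC(C)OC(=O)[CH:9]=[CH2:8]>>CC(C)OC(=O)[C@H:9]1[C:5](Br)=[N:2][O:6][CH2:8]1`. Its ring, `CC(C)OC(=O)[C@@H:9]1[CH2:8][O:6][N:2]=[C:5]1Br`, has the ester-bearing carbon bonded to the bromine-bearing carbon. The other path, the substituted carbon at oxygen path, forms C5-C8 and O6-C9: `Br[C:5]#[N+:2][O-:6].CC(C)OC(=O)[CH:9]=[CH2:8]>>CC(C)OC(=O)[C@@H:9]1[O:6][N:2]=[C:5](Br)[CH2:8]1`. Its ring, `CC(C)OC(=O)[C@H:9]1[CH2:8][C:5](Br)=[N:2][O:6]1`, has the ester-bearing carbon bonded to O6. Both products hold a five-membered ring, and in both the alkene bond between C8 and C9 drops to a single bond and the triple bond between C5 and N2 drops to a double bond.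

From these structures alone, what would one expect? The forecaster reasoned that C5 would be the more nucleophilic and the more demanding end of the dipole, and that O6 would be the slender, more electrophilic end, but it had the polarity backwards: in a nitrile oxide the oxygen is the nucleophilic end and the carbon the electrophilic one. It reasoned that C8 would carry the larger orbital coefficient on the accepting side and would be the more open carbon. Working from that mistaken polarity of the dipole, the forecaster thought that pairing C5 with C8 would satisfy both preferences at once. The reverse pairing would set the bromine-bearing carbon against the ester-bearing carbon, and the forecaster judged this a mismatch in both respects. The forecaster expected that the substituted carbon at oxygen path would have the lower barrier.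

For the energies, the level is ωB97M-V/def2-TZVP//B3LYP-D3(BJ)/def2-SVP in the gas phase and the energies are given in electronic energy, unless something else is named; a barrier is counted from the separated molecules. The blind forecast that the substituted carbon at oxygen path would have the lower barrier does not hold: the barrier in electronic energy above the separated molecules at ωB97M-V/def2-TZVP//B3LYP-D3(BJ)/def2-SVP in the gas phase on the substituted carbon at oxygen path, 7.7 kcal/mol, and that on the substituted carbon at carbon path, 8.3 kcal/mol, are about the same.

Now follow each path to its transition state. Both transition states have the reacting atoms in a ring of five atoms, and in both the ester carbonyl group is s-cis to the reacting C8-C9 double bond. To say how far the bonds have come, by bond order is meant the Wiberg bond order in the IAO basis, at B3LYP-D3(BJ)/def2-SVP. The new bonds of the ring are the place to look: C5-C9 has covered 24% of the way to its product bond order at the transition state of the substituted carbon at carbon path, and O6-C8 has covered 25% of the way to its product bond order. At the transition state of the substituted carbon at carbon path, O6-C8 and C5-C9 are about equally far along, and on average the two forming bonds stand at 25% of their change in bond order at the transition state of the substituted carbon at carbon path. The other pairing has its own two bonds to read: C5-C8 has covered 27% of the way to its product bond order at the transition state of the substituted carbon at oxygen path, and O6-C9 has covered 18% of the way to its product bond order. Over this pair, on average the two forming bonds stand at 22% of their change in bond order. The transition state is early in both paths.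

Now set the two barriers against each other: the barrier in electronic energy above the separated molecules at ωB97M-V/def2-TZVP//B3LYP-D3(BJ)/def2-SVP in the gas phase of the substituted carbon at carbon path and that of the substituted carbon at oxygen path lie 0.6 kcal/mol apart, which counts as about the same. The substituted carbon at oxygen path and the substituted carbon at carbon path lie too close to name a winner.

Where do the two transition states stand side by side? For the progress of the new bonds, the mean share of their change in bond order that the two forming bonds have made at the transition state of the substituted carbon at oxygen path, 22%, and that at the transition state of the substituted carbon at carbon path, 25%, are about the same. On how evenly the two new bonds advance, the synchronicity at the transition state of the substituted carbon at carbon path, 0.98, is larger than that at the transition state of the substituted carbon at oxygen path, 0.79. Turning to the products, the reaction energy in electronic energy between the separate, relaxed molecules of the two sides at ωB97M-V/def2-TZVP//B3LYP-D3(BJ)/def2-SVP in the gas phase on the substituted carbon at oxygen path, -55.2 kcal/mol, and that on the substituted carbon at carbon path, -54.7 kcal/mol, are about the same. A last look at the barriers comes from the level that gave the geometries: the barrier in electronic energy above the separated molecules at B3LYP-D3(BJ)/def2-SVP in the gas phase on the substituted carbon at oxygen path, 2.8 kcal/mol, and that on the substituted carbon at carbon path, 3.5 kcal/mol, are about the same.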